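Let us start with the groups on the reacting atoms, so here is the step on the board: `COC(=O)[C:5]1=[CH:7]C[CH:3]=[CH:1]1.FC(F)[CH:6]=[O:4]>>COC(=O)[C:5]1=[CH:1][C@@H:3]2C[C@H:7]1[C@@H:6](C(F)F)[O:4]2`. In the aldehyde, C6 carries the difluoromethyl group and is double-bonded to O4. In the other partner, C5 carries the ester group and is double-bonded to C7, while C1 and C3 share the second double bond.

The step drawn here, read from left to right, is a hetero-Diels-Alder reaction of a diene with a heterodienophile.

Two bonds form, C7-C6 and C3-O4. At the transition state the reacting atoms form a ring of six atoms, and the path we follow is the exo one.

How high should the climb be? The forecaster reasoned that the carbonyl should be a poorer partner than a carbon-carbon double bond. The difluoromethyl group should help by pulling density from C6. The ester group on C5 was thought to raise the climb slightly. For the overall energy, the forecaster reasoned that turning two pi bonds into two sigma bonds should release energy. It reasoned that the lost carbonyl pi bond and the bicyclic frame would hold that release down.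

Before we write any energy, let us fix the convention: unless the sentence names something else, read every energy as electronic energy at ωB97M-V/def2-TZVP on geometries from B3LYP-D3(BJ)/def2-SVP in the gas phase and every barrier as measured from the separated molecules. On that footing the calculation gives a 16.0 kcal/mol barrier in electronic energy above the separated molecules at ωB97M-V/def2-TZVP//B3LYP-D3(BJ)/def2-SVP in the gas phase. On the height of this climb, the blind forecast of 22.0 kcal/mol for the barrier in electronic energy above the separated molecules at ωB97M-V/def2-TZVP//B3LYP-D3(BJ)/def2-SVP in the gas phase lies 6.0 kcal/mol over the calculated value.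

Now we walk through the kinds of energy. Next on the board comes an 18.3 kcal/mol barrier in electronic energy with zero-point energy above the separated molecules at ωB97M-V/def2-TZVP//B3LYP-D3(BJ)/def2-SVP in the gas phase. The enthalpy of activation is the enthalpy of the saddle point minus that of the separated molecules, which brings in the zero-point energy, the thermal energy and the pressure-volume term. For that quantity we write a 17.4 kcal/mol barrier in enthalpy above the separated molecules at ωB97M-V/def2-TZVP//B3LYP-D3(BJ)/def2-SVP in the gas phase. Free energy comes next, as a 31.8 kcal/mol barrier in free energy (harmonic, 1 atm) above the separated molecules at ωB97M-V/def2-TZVP//B3LYP-D3(BJ)/def2-SVP in the gas phase. The other standard state gives a 29.9 kcal/mol barrier in free energy (harmonic, 1 M) above the separated molecules at ωB97M-V/def2-TZVP//B3LYP-D3(BJ)/def2-SVP in the gas phase. Treating the low modes separately as well, we reach a 30.6 kcal/mol barrier in free energy (low modes after Grimme, 1 M) above the separated molecules at ωB97M-V/def2-TZVP//B3LYP-D3(BJ)/def2-SVP in the gas phase.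

Now we keep the geometries and change the method. With the saddle point and the minima on both sides kept as optimised at B3LYP-D3(BJ)/def2-SVP, the barrier in electronic energy above the separated molecules in the gas phase comes to 10.1 kcal/mol at B3LYP-D3(BJ)/def2-SVP, 9.3 kcal/mol at B3LYP-D3(BJ)/6-31G(d), 15.6 kcal/mol at B3LYP-D3(BJ)/def2-TZVP, 16.7 kcal/mol at M06-2X/def2-TZVP and 16.0 kcal/mol at ωB97M-V/def2-TZVP.

Continuum solvent comes at the end of this list. First, at B3LYP-D3(BJ)/def2-SVP, in electronic energy, the SMD (solvation model based on density) continuum model of acetonitrile in place of the gas phase moves the barrier, counted from the separated molecules, by 0.8 kcal/mol: the two values count as about the same. Then, at B3LYP-D3(BJ)/def2-SVP, in electronic energy, the SMD (solvation model based on density) continuum model of toluene in place of the gas phase moves the barrier, counted from the separated molecules, by 0.9 kcal/mol: the two values count as about the same.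

Where does the step lead? The path ends with a -13.0 kcal/mol reaction energy in electronic energy between the minima at the two ends of the path at ωB97M-V/def2-TZVP//B3LYP-D3(BJ)/def2-SVP in the gas phase. The two sides come to a -18.4 kcal/mol reaction energy in electronic energy between the separate, relaxed molecules of the two sides at ωB97M-V/def2-TZVP//B3LYP-D3(BJ)/def2-SVP in the gas phase. The blind forecast of -15.0 kcal/mol for the reaction energy in electronic energy between the separate, relaxed molecules of the two sides at ωB97M-V/def2-TZVP//B3LYP-D3(BJ)/def2-SVP in the gas phase lies 3.4 kcal/mol over the calculated value.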